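Which bonds have to be made and broken? Read them off the labels in `[NH:1]=[NH+:6][NH-:7].CO[CH:5]=[CH2:2]>>CO[C@@H:5]1[NH:7][NH:6][NH:1][CH2:2]1`.

The step drawn here, read from left to right, is a 1,3-dipolar cycloaddition of an azimine to an alkene.

You have two bonds to form: N1-C2 and N7-C5. And what breaks outright? Nothing does: C2-C5 drops to a single bond, and N1-N6 drops to a single bond. What are the two molecules? The azimine is a chain of three nitrogens, each carrying one hydrogen: N1 is double-bonded to N6, which bears the formal positive charge, and N7 bears the formal negative charge. The alkene has a methoxy group and one hydrogen on C5, and C2 is a methylene end. In the product, a five-membered ring of three nitrogens and two carbons, the formal charges are gone and C5 is a stereocentre. At the saddle point the reacting atoms form a ring of five atoms, endo, with methoxy as the reference group.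

The level is B3LYP-D3(BJ)/def2-SVP throughout, and the kind of energy is electronic; the zero of every barrier is the separated molecules; every structure stays as optimised in the gas phase; a solvent model changes the energy alone. This step's barrier stands at 13.3 kcal/mol in the gas phase and at 15.3 kcal/mol in a conductor-like polarizable continuum model of toluene, and the shift is +2.0 kcal/mol. Looking at all 203 counted steps of this class, the median shift of the barrier is +2.3 kcal/mol; eight of ten lie between +1.0 kcal/mol and +3.5 kcal/mol; this step, itself counted, lies within that span. Turning to a further step of this class, the class's rule gives that step's barrier in the conductor-like model of toluene as the one in the gas phase plus 2.3 kcal/mol, in most cases within 1.3 kcal/mol, the span's greatest distance from the median; that margin is on the change of medium alone; the margin of this class is larger than half of its median shift (1.3 kcal/mol against 2.3 kcal/mol): in eight of ten counted steps the barrier shifts the same way, by +1.0 kcal/mol at one end and +3.5 kcal/mol at the other. Taking this step as the case, 13.3 kcal/mol plus 2.3 kcal/mol is 15.6 kcal/mol, beside 15.3 kcal/mol computed in the conductor-like model of toluene, and that leaves 0.3 kcal/mol, inside the margin; without the 2.3 kcal/mol of the rule the gap is 2.0 kcal/mol.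

How often such an estimate holds was counted on some computed cases of the class; for further cases it may hold less often.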